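Student: In `C=[C:1]1[O:2][C:4](=O)[C@:3]1(C)C(=O)C(F)(F)F>>C=[C:1]=[C:3](C)C(=O)C(F)(F)F.O=[C:4]=[O:2]`, how far along the path from reactant to products does the saddle point lie, and where does that stand among steps of the same kind?

Tutor: Two bonds have to break, C3-C4 and O2-C1, and the drawing shows no new bond between atoms that were apart. The step drawn here, read from left to right, is a loss of carbon dioxide from a 4-alkylidene beta-lactone to an allene.

Let us take the structures one at a time, reading them as drawn. The reactant holds a four-membered ring of three carbons and one oxygen. Going round that ring, C1 is bonded to O2, O2 to C4, C4 to C3, and C3 back to C1. Outside the ring, C1 carries a double bond to a methylene end, and C4 carries a double bond to its carbonyl oxygen. C3 has four carbon neighbours: the ring atoms C1 and C4, a methyl group, and the carbon of a ketone carbonyl group. That carbonyl carbon bears a trifluoromethyl group on its other side. So C3 holds both of its substituents right beside the ring bond that breaks.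

Now cut the ring at the two named bonds. It falls into two molecules. One piece contains C4, O2 and the carbonyl oxygen of C4, which is carbon dioxide, and in it C4-O2 rises to a double bond. The other piece contains C1 and C3. C3-C1 rises to a double bond, and C1 keeps its double bond to the methylene end, so C1 stands between two double bonds in the allene. C3 now has three neighbours: C1, the methyl group and the ketone carbon. The methyl group and the trifluoroacetyl unit appear unchanged in the drawn product, still attached to C3. The carbon dioxide molecule carries none of these substituents.

A bond's progress is the share made of its change in Wiberg bond order from end to end of the path; the energies, electronic, in the gas phase, at B3LYP-D3(BJ)/def2-SVP, count from the minimum at the reactant end of the path. 40.6 kcal/mol is the barrier, -12.7 kcal/mol the reaction energy. The saddle point has C3-C4 at 2.00 Å (bond order 0.35) and O2-C1 at 1.92 Å (bond order 0.33). There the two breaking bonds have come 63% of their way on the mean; in its class, 60 steps computed alike, the median is 61% and eight of ten lie between 60% and 63%: this step lies at the upper edge of that span, within a point of its end. Of these steps the half with a reaction energy of -3.3 kcal/mol or under has its saddle points at a median of 62%, the other half at 61%: within a point of each other: in this class the two halves do not part; this step is of the more downhill half. Over 167 classes computed alike the classes' saddle points lie at a median of 26% in the most downhill third of the classes, by their median reaction energies (-107.9 kcal/mol to -35.0 kcal/mol), of 39% in the middle third and of 51% in the third at the uphill end (-7.8 kcal/mol to +38.4 kcal/mol); this step's class, at -3.3 kcal/mol, stands in the last third; for related steps textbooks know this direction, the more downhill the earlier the saddle point, as the Hammond postulate. Of every 100 steps of this step's class 0 have the bond in C3-C4's place further along at the saddle point, 97 the one in O2-C1's place, and in 3 the two are level or no call can be made; for this step no call can be made. On a next step of this step's class allow for 2 points to either side of the class's median: eight of ten or more of its steps lie within that.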